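The forecaster could see two drawn structures, the list of bonds that change, and the method to be used; it could see no energy, no optimised geometry and no bond order. The reactant is `Brc1ccc([C:2](=[CH2:4])/[CH:5]=[CH:3]\[CH3:9])cc1`, the product `Brc1ccc(/[C:2]([CH3:4])=[CH:5]/[CH:3]=[CH2:9])cc1`. In the reactant, C2 carries the bromophenyl ring and is doubly bonded to the methylene carbon C4. C2 is also joined to C5, which is doubly bonded to C3, and C3 carries the methyl carbon C9 with its hydrogen H9. In the product, the former H9 stands on C4, which has become a methyl group, and C9 has become a terminal methylene carbon. The bookkeeping can be read off the drawings. H9-C9 breaks and H9-C4 forms. C2-C4 drops to a single bond, C5-C2 rises to a double bond, C3-C5 drops to a single bond, and C9-C3 rises to a double bond. The bromophenyl ring stays on C2 throughout, and the bromine takes no part in the change.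

From these structures the forecaster reasoned that a hydrogen would pass from one end of a five-carbon chain to the other while the two double bonds relocate. It reasoned that the methyl group and C2 lie on the same side of the inner double bond, so that the chain could bring a methyl hydrogen near the methylene end. The forecaster thought that the breaking of one carbon-hydrogen bond and the making of the other are nearly equivalent events. On that ground it expected a transition state of central character, with the hydrogen roughly midway between the two carbons. The forecaster judged the step to be mildly favourable in energy, and for that reason it expected the forming contact to be a little longer than the breaking one. For the barrier, the forecaster argued that the main cost would be the stretching of the bond at C9 and the squeezing of the hydrogen between two carbon ends. It thought that the ring on C2 should spread out whatever radical or charge character builds there, and that this should bring the barrier slightly below that of an unsubstituted chain.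

The geometry of the saddle point comes before any energy. For the forming contact, the optimised structure has an H9-C4 distance of 1.43 Å at the transition state, against an H9-C4 distance of 1.10 Å at the product end of the path. On this distance, the blind forecast of 1.48 Å for H9-C4 at the transition state was 0.05 Å too long, which counts as a hit. The breaking bond starts from an H9-C9 distance of 1.10 Å at the reactant end of the path, and the saddle point shows an H9-C9 distance of 1.43 Å at the transition state. The forecast of 1.44 Å for H9-C9 was 0.01 Å too long, which counts as a hit.

How far the electrons have moved is a separate question from where the hydrogen stands. A convention is needed for it: bond orders are Wiberg bond orders in the IAO basis and charges are IAO charges, at B3LYP-D3(BJ)/def2-SVP. The migrating hydrogen is tied to its two carbon partners by a bond order of 0.46 for H9-C4 at the transition state and a bond order of 0.46 for H9-C9. Along the carbon chain the calculation finds a bond order of 1.34 for C2-C4, a bond order of 1.38 for C5-C2 and a bond order of 1.49 for C3-C5. The remaining link of the chain has a bond order of 1.37 for C9-C3. Expressed as progress, H9-C4 stands at 49% of its change in bond order, and H9-C9 stands at 52% of its change in bond order. As to where the saddle point lies between the two ends, the blind forecast that the transition state would be central holds: the saddle point is central.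

The height of the climb remains. For what comes next, energies are given in electronic energy at ωB97M-V/def2-TZVP//B3LYP-D3(BJ)/def2-SVP in the gas phase, unless something else is named, and a barrier is counted from the reactant at its lowest located minimum. The hydrogen transfer in this diene comes out with a 36.6 kcal/mol barrier in electronic energy above the reactant at its lowest located minimum at ωB97M-V/def2-TZVP//B3LYP-D3(BJ)/def2-SVP in the gas phase. Set against that number, the blind forecast of 33.0 kcal/mol for the barrier in electronic energy above the reactant at its lowest located minimum at ωB97M-V/def2-TZVP//B3LYP-D3(BJ)/def2-SVP in the gas phase was 3.6 kcal/mol too low.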